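Three bonds have to change in `CC(=O)Oc1cc[n:7]cc1.[CH2:3]1[O:6][O:5]1>>CC(=O)Oc1cc[n+:7]([O-:6])cc1.[CH2:3]=[O:5]`: N7-O6 forms, while O6-O5 and O6-C3 break. O5-C3 rises to a double bond. O6 moves from the ring of `[CH2:3]1[O:6][O:5]1` onto N7 of `CC(=O)Oc1cc[n:7]cc1`, and C3 and O5 remain as `C=O`. In `CC(=O)Oc1cc[n+:7]([O-:6])cc1`, N7 carries a formal positive charge and O6 a formal negative one.

The step drawn here, read from left to right, is an oxidation of a pyridine at nitrogen to its N-oxide by a dioxirane.

What has to be known? How high is the saddle point between these two ends, and what exactly does such a height refer to? Which kind of energy is meant, and counted from which starting point? A height needs a convention. The setting, unless another is named: electronic energy, ωB97M-V/def2-TZVP//B3LYP-D3(BJ)/def2-SVP, the gas phase, with a barrier measured from the separated molecules.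

The calculation gives a 20.7 kcal/mol barrier at ωB97M-V/def2-TZVP//B3LYP-D3(BJ)/def2-SVP in the gas phase, in electronic energy, above the separated molecules. Is that bare number the barrier? Zero-point energy is the energy of vibration that a molecule keeps even in its lowest vibrational state. With that term in the count, the saddle point shows a 20.5 kcal/mol barrier at ωB97M-V/def2-TZVP//B3LYP-D3(BJ)/def2-SVP in the gas phase, in electronic energy with zero-point energy, above the separated molecules. The next question concerns enthalpy. The saddle point then stands at a 20.5 kcal/mol barrier at ωB97M-V/def2-TZVP//B3LYP-D3(BJ)/def2-SVP in the gas phase, in enthalpy, above the separated molecules. And what about free energy? The harmonic treatment of the vibrations yields a 30.9 kcal/mol barrier at ωB97M-V/def2-TZVP//B3LYP-D3(BJ)/def2-SVP in the gas phase, in free energy (harmonic, 1 atm), above the separated molecules. The low modes can be handled in another way, and a sceptic asks what that choice is worth. The treatment after Grimme comes to a 32.0 kcal/mol barrier at ωB97M-V/def2-TZVP//B3LYP-D3(BJ)/def2-SVP in the gas phase, in free energy (low modes after Grimme, 1 atm), above the separated molecules. The standard state is a further choice. In the harmonic treatment, the switch brings a 29.0 kcal/mol barrier at ωB97M-V/def2-TZVP//B3LYP-D3(BJ)/def2-SVP in the gas phase, in free energy (harmonic, 1 M), above the separated molecules. After Grimme, the switch brings a 30.1 kcal/mol barrier at ωB97M-V/def2-TZVP//B3LYP-D3(BJ)/def2-SVP in the gas phase, in free energy (low modes after Grimme, 1 M), above the separated molecules.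

All of these count from the separated molecules. Is that the right start? The two partners can also form a complex, and that minimum at the reactant end of the path is a starting point of its own. From this zero, the climb comes to a 25.3 kcal/mol barrier at ωB97M-V/def2-TZVP//B3LYP-D3(BJ)/def2-SVP in the gas phase, in electronic energy, above the complex of the two partners. The free-energy counterpart, with the low modes handled as before, is a 25.6 kcal/mol barrier at ωB97M-V/def2-TZVP//B3LYP-D3(BJ)/def2-SVP in the gas phase, in free energy (low modes after Grimme, 1 atm), above the complex of the two partners. How far apart do the two zeros lie? Counted from the complex of the two partners the barrier in electronic energy at B3LYP-D3(BJ)/def2-SVP in the gas phase is 6.6 kcal/mol higher than counted from the separated molecules. The depth of the complex is no sharp number here: in a double-zeta basis close partners borrow each other's basis functions, and that lowers both the complex and the transition state by a few kcal/mol against the separated molecules.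

Where does the step lead? The path ends with a reaction energy of -35.4 kcal/mol at B3LYP-D3(BJ)/def2-SVP in the gas phase, in electronic energy, between the minima at the two ends of the path. The step also has a reaction energy of -28.7 kcal/mol at ωB97M-V/def2-TZVP//B3LYP-D3(BJ)/def2-SVP in the gas phase, in electronic energy, between the minima at the two ends of the path.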